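I look at `CC[C:3](=O)[O:9]/[C:8](C)=[N:1]/c1ccc(C)cc1>>CC[C:3](=O)[N:1](c1ccc(C)cc1)[C:8](C)=[O:9]` and name the bonds at once: N1-C3 forms and O9-C3 breaks. The step drawn here, read from left to right, is a Mumm rearrangement. Now I read the atoms off the drawing. C3 is the carbonyl carbon of the propanoyl group. It starts on O9 and ends on N1. N1 carries the methyl-substituted benzene ring on both sides. C8 carries a methyl group on both sides. On the left, C8 is double-bonded to N1 and singly bonded to O9. On the right, that is reversed. So C8-O9 rises to a double bond, and C8-N1 drops to a single bond. In the product, N1 holds three carbon neighbours: C3, C8 and a ring carbon.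

My geometries come from one level. The saddle point and the minima on both sides were optimised at B3LYP-D3(BJ)/def2-SVP, in the gas phase. Every other level here is a single point on those geometries. How high is the barrier at the geometry's own level? How far does the number differ at the other levels? And what does each level give for the reaction energy?

The setting, unless another is named: electronic energy, B3LYP-D3(BJ)/def2-SVP, the gas phase, with a barrier measured from the reactant at its lowest located minimum. I fix my reference now. The step has a barrier that comes to 17.2 kcal/mol above the reactant at its lowest located minimum, in electronic energy at B3LYP-D3(BJ)/def2-SVP in the gas phase. From end to end, it has a reaction energy that comes to -14.6 kcal/mol between the reactant and the product, each at its lowest located minimum, in electronic energy at B3LYP-D3(BJ)/def2-SVP in the gas phase.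

Now the single points. I take them one functional at a time, and then one basis set at a time.

I start with M06-2X/6-311+G(d,p). The step now has a barrier that comes to 21.4 kcal/mol above the reactant at its lowest located minimum, in electronic energy at M06-2X/6-311+G(d,p)//B3LYP-D3(BJ)/def2-SVP in the gas phase. For its two ends I write down a reaction energy that comes to -12.7 kcal/mol between the reactant and the product, each at its lowest located minimum, in electronic energy at M06-2X/6-311+G(d,p)//B3LYP-D3(BJ)/def2-SVP in the gas phase. Going from B3LYP-D3(BJ)/def2-SVP to M06-2X/6-311+G(d,p)//B3LYP-D3(BJ)/def2-SVP, in electronic energy in the gas phase, raises the barrier, counted from the reactant at its lowest located minimum, by 4.2 kcal/mol.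

I keep that functional and swap the basis set, which brings me to M06-2X/6-31G(d). The calculation returns a barrier that comes to 22.3 kcal/mol above the reactant at its lowest located minimum, in electronic energy at M06-2X/6-31G(d)//B3LYP-D3(BJ)/def2-SVP in the gas phase. The two ends give a reaction energy that comes to -11.9 kcal/mol between the reactant and the product, each at its lowest located minimum, in electronic energy at M06-2X/6-31G(d)//B3LYP-D3(BJ)/def2-SVP in the gas phase. Going from B3LYP-D3(BJ)/def2-SVP to M06-2X/6-31G(d)//B3LYP-D3(BJ)/def2-SVP, in electronic energy in the gas phase, raises the barrier, counted from the reactant at its lowest located minimum, by 5.1 kcal/mol.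

Now I change the functional and start again from ωB97X-D/6-311+G(d,p). Here the step has a barrier that comes to 18.6 kcal/mol above the reactant at its lowest located minimum, in electronic energy at ωB97X-D/6-311+G(d,p)//B3LYP-D3(BJ)/def2-SVP in the gas phase. Its two ends give a reaction energy that comes to -14.5 kcal/mol between the reactant and the product, each at its lowest located minimum, in electronic energy at ωB97X-D/6-311+G(d,p)//B3LYP-D3(BJ)/def2-SVP in the gas phase. Going from B3LYP-D3(BJ)/def2-SVP to ωB97X-D/6-311+G(d,p)//B3LYP-D3(BJ)/def2-SVP, in electronic energy in the gas phase, raises the barrier, counted from the reactant at its lowest located minimum, by 1.4 kcal/mol.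

One level remains: ωB97X-D/def2-SVP. Its basis set is the one the geometries were optimised with. I note a barrier that comes to 19.4 kcal/mol above the reactant at its lowest located minimum, in electronic energy at ωB97X-D/def2-SVP//B3LYP-D3(BJ)/def2-SVP in the gas phase. I note as well a reaction energy that comes to -15.4 kcal/mol between the reactant and the product, each at its lowest located minimum, in electronic energy at ωB97X-D/def2-SVP//B3LYP-D3(BJ)/def2-SVP in the gas phase. Going from B3LYP-D3(BJ)/def2-SVP to ωB97X-D/def2-SVP//B3LYP-D3(BJ)/def2-SVP, in electronic energy in the gas phase, raises the barrier, counted from the reactant at its lowest located minimum, by 2.2 kcal/mol.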